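In `CO[C:3]1=[N:2][C@H:5](C(=O)N(C)C)[CH2:8]1>>CO[C:3](/[N:2]=[CH:5]\C(=O)N(C)C)=[CH2:8]` the bonds to be made and broken all lie in one ring: C8-C5 breaks, C8-C3 and N2-C5 each rise to a double bond, and C3-N2 drops to a single bond. The step drawn here, read from left to right, is a four-electron ring opening of a 1-azetine. The reactant is a four-membered ring of the atoms C3, N2, C5 and C8, and its one ring double bond is C3-N2. C3 has no hydrogen and carries a methoxy group outside the ring, attached through oxygen. N2 bears no substituent and is bonded to C3 and C5 alone. C5 is a stereocentre: it carries one hydrogen and the dimethylamide group, attached through the carbonyl carbon, and its ring neighbours are N2 and C8. C8 is a ring methylene with two hydrogens, bonded to C3 and C5. The single bond that breaks, C8-C5, joins this methylene to the stereocentre, and it lies opposite C3-N2 in the ring. No hydrogen moves and no pair of atoms that was apart becomes bonded. The product is an open chain with the sequence C8, C3, N2, C5: C8 is a terminal methylene, C3 bears the methoxy group, C5 bears one hydrogen and the dimethylamide group and has ceased to be a stereocentre, and as drawn C3 and the carbonyl carbon are cis across N2-C5. Counted from the reactant at its lowest located minimum: electronic energies, gas phase, geometries from B3LYP-D3(BJ)/def2-SVP throughout. At B3LYP/def2-SVP this step's barrier is 37.6 kcal/mol, at B3LYP-D3(BJ)/def2-SVP 36.5 kcal/mol: a move by -1.1 kcal/mol. Of its class 328 steps are computed alike: for them that move has a median of -0.3 kcal/mol, and eight of ten lie between -1.3 kcal/mol and +0.3 kcal/mol: this step lies inside that span. A small median move, -0.3 kcal/mol: on a next step of this class computed alike allow for 1.0 kcal/mol around the barrier at B3LYP/def2-SVP with the median added: so near the sum came to the barrier at B3LYP-D3(BJ)/def2-SVP in eight of ten or more of these steps. Tried on this step: 37.3 kcal/mol expected, 36.5 kcal/mol found at B3LYP-D3(BJ)/def2-SVP: off by 0.8 kcal/mol, inside the allowance.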